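`O=[N+]([O-])[C:2]1=[CH:3]CCC1.CC(C)[C:10](=[O:6])[O:7][OH:1]`

The forecaster thought of the nitro group on C2 the moment the structures came up. I set the drawing down before I follow that thought: `O=[N+]([O-])[C:2]1=[CH:3]CCC1.CC(C)[C:10](=[O:6])[O:7][OH:1]>>O=[N+]([O-])[C@:2]12CCC[C@H:3]1[O:1]2.CC(C)[C:10]([OH:6])=[O:7]`. As drawn, from left to right, this step is an epoxidation of an alkene by a peracid (the Prilezhaev reaction). Partner A is `O=[N+]([O-])[C:2]1=[CH:3]CCC1`, which bears C2 and C3, and partner B is `CC(C)[C:10](=[O:6])[O:7][OH:1]`, which bears O1, H1, O6, O7 and C10.

I read the drawing step by step. Partner A has a five-membered ring. Its double bond joins C2 and C3, and C2 carries the nitro group. In partner B, C10 carries O6 as a carbonyl oxygen and O7 as the link to O1. O1 holds H1. Three bonds must form: C2-O1, C3-O1 and H1-O6. Two must break: O1-H1 and O1-O7. C2-C3 drops to a single bond. O7-C10 rises to a double bond, and C10-O6 drops to a single bond. On the product side, O1 bridges C2 and C3 in a new ring, and O6 holds the former H1 in a carboxylic acid. The nitro group stays as drawn on both sides. I commit to that reading.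

Back to the nitro group. The forecaster reasoned that it would deactivate the alkene toward an electrophilic oxygen. That should push the barrier above that of an unactivated alkene. The forecaster expected a lopsided attack too. O1 should lean toward C3, and C2 should lag. The forecaster mistook C3 for the less deactivated carbon, though conjugation with the nitro group makes C3 the electrophilic end of the alkene. The forecaster pictured the hydrogen still mostly on O1. O1-H1 should be stretched only slightly from its starting length. The forecaster pictured O1-O7 as partly broken and the new carbon-oxygen bonds as still long. The forecaster argued that the electron-poor alkene would push the transition state later. It concluded that the transition state would be central.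

Now the calculation. I begin with the saddle point itself. It has a single imaginary frequency of 481i cm-1. The path runs in one stage.

How high is the climb? Unless the sentence names something else, read every energy as electronic energy at PBE0-D3(BJ)/def2-TZVP on geometries from B3LYP-D3(BJ)/def2-SVP in the gas phase and every barrier as measured from the complex of the two partners. I begin with a side figure, a 13.4 kcal/mol barrier at B3LYP-D3(BJ)/def2-SVP in the gas phase, in electronic energy, above the separated molecules. I want to see what that figure is made of. The 2.7 kcal/mol of electronic energy to distort partner A, the 27.0 kcal/mol of electronic energy to distort partner B and the electronic interaction energy of -16.3 kcal/mol between them add up to the barrier of 13.4 kcal/mol in electronic energy above the separated molecules at B3LYP-D3(BJ)/def2-SVP in the gas phase. Set side by side, the electronic distortion energy of partner A at B3LYP-D3(BJ)/def2-SVP in the gas phase, 2.7 kcal/mol, is smaller than that of partner B, 27.0 kcal/mol. Now the height I came for. The calculation arrives at a 24.6 kcal/mol barrier at PBE0-D3(BJ)/def2-TZVP//B3LYP-D3(BJ)/def2-SVP in the gas phase, in electronic energy, above the complex of the two partners. The blind forecast of 22.0 kcal/mol for the barrier in electronic energy above the complex of the two partners at PBE0-D3(BJ)/def2-TZVP//B3LYP-D3(BJ)/def2-SVP in the gas phase came out 2.6 kcal/mol too low. I note the other end of the path as well. The step comes with a reaction energy of -53.2 kcal/mol at PBE0-D3(BJ)/def2-TZVP//B3LYP-D3(BJ)/def2-SVP in the gas phase, in electronic energy, between the minima at the two ends of the path.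

I leave the energies and go to the atoms. The carbon side comes next. The optimised structure has a C3-O1 distance of 1.90 Å at the transition state. The forecast of 2.02 Å for C3-O1 came out 0.12 Å too long, which counts as a hit. At C2, C2-O1 at the transition state, 2.17 Å, is longer than C3-O1, 1.90 Å. For scale, I set down a C3-O1 distance of 1.45 Å at the product end of the path and a C2-O1 distance of 1.40 Å.

Now the hydrogen. I write down an O1-H1 distance of 0.99 Å at the reactant end of the path and then an O1-H1 distance of 1.02 Å at the transition state. The forecast of 1.01 Å for O1-H1 came out 0.01 Å too short, which counts as a hit. On the O6 side, the structure shows an H1-O6 distance of 1.60 Å. The peroxy link remains. The path carries an O1-O7 distance of 1.43 Å at the reactant end of the path and an O1-O7 distance of 1.85 Å at the transition state.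

Which bonds carry the motion over the saddle? In the imaginary mode, C3-O1 makes up 42% of the stretching of the several forming and breaking bonds in the imaginary mode, and O1-O7 makes up 31% of the stretching of the several forming and breaking bonds in the imaginary mode.

How far has each bond come? By bond order is meant the Wiberg bond order in the IAO basis, by charge the IAO charge, at B3LYP-D3(BJ)/def2-SVP. I look at the flow of charge next. On the orbital side, the gap from the HOMO of partner B to the LUMO of partner A at B3LYP-D3(BJ)/def2-SVP, 5.3 eV, is smaller than the gap from the HOMO of partner A to the LUMO of partner B at B3LYP-D3(BJ)/def2-SVP, 7.3 eV. Between the partners, partner A has given up 0.27 e of charge at the transition state, and partner B has taken up 0.27 e of charge at the transition state. On O7 I find a charge of -0.16 e on O7 at the reactant end of the path and then a charge of -0.32 e on O7 at the transition state.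

The bonds now, one pair at a time. C3-O1 has made 45% of its change in bond order, and C2-O1 has made 27% of its change in bond order. O1-O7 has made 49% of its change in bond order, and H1-O6 has made 17% of its change in bond order. For the hydrogen on O1, O1-H1 has made 9% of its change in bond order. That bond still shows a bond order of 0.70 for O1-H1. On average the several forming and breaking bonds stand at 29% of their change in bond order. The blind forecast that the transition state would be central does not hold: the transition state is early.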